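In the five-membered ring of `CC(=O)OC[C:7]1=[C:8](C(F)(F)F)[CH2:6][S:2](=O)(=O)[CH2:5]1`, the sulfonyl sulfur S2 is bonded to two methylene carbons, C5 and C6. C5 is joined to C7, which carries the acetoxymethyl group, and C6 is joined to C8, which carries the trifluoromethyl group; C7 and C8 share the ring's double bond. The step as drawn is `CC(=O)OC[C:7]1=[C:8](C(F)(F)F)[CH2:6][S:2](=O)(=O)[CH2:5]1>>CC(=O)OC[C:7]([C:8](C(F)(F)F)=[CH2:6])=[CH2:5].O=[S:2]=O`. C6-S2 and C5-S2 break, and sulfur leaves as `O=S=O`. C6-C8 and C7-C5 each rise to a double bond, and C8-C7 drops to a single bond, which leaves the diene `C=C(COC(C)=O)C(=C)C(F)(F)F`. The step drawn here, read from left to right, is a cheletropic loss of sulfur dioxide from a 3-sulfolene to a diene.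

The saddle point and the minima on both sides were optimised at B3LYP-D3(BJ)/def2-SVP; each of the other levels discussed here is a single point on those structures. How high does the saddle point lie at each level, and how far apart do the levels place it? And where do the products lie? Unless something else is named, an energy here is an electronic energy at B3LYP-D3(BJ)/def2-SVP in the gas phase, and a barrier is counted from the reactant at its lowest located minimum.

At the level of the optimisation, the calculation gives a barrier of 22.6 kcal/mol in electronic energy above the reactant at its lowest located minimum at B3LYP-D3(BJ)/def2-SVP in the gas phase. Keeping the functional and changing the basis set yields a barrier of 28.2 kcal/mol in electronic energy above the reactant at its lowest located minimum at B3LYP-D3(BJ)/def2-TZVP//B3LYP-D3(BJ)/def2-SVP in the gas phase. A change of both functional and basis set brings a barrier of 32.2 kcal/mol in electronic energy above the reactant at its lowest located minimum at M06-2X/6-31G(d)//B3LYP-D3(BJ)/def2-SVP in the gas phase. The next single point comes out as a barrier of 32.8 kcal/mol in electronic energy above the reactant at its lowest located minimum at ωB97X-D/6-311+G(d,p)//B3LYP-D3(BJ)/def2-SVP in the gas phase. The remaining one yields a barrier of 36.5 kcal/mol in electronic energy above the reactant at its lowest located minimum at ωB97M-V/def2-TZVP//B3LYP-D3(BJ)/def2-SVP in the gas phase.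

Now the reaction energies, in the same order of levels. The optimisation's own level yields a reaction energy of 8.4 kcal/mol in electronic energy between the separate, relaxed molecules of the two sides at B3LYP-D3(BJ)/def2-SVP in the gas phase. The second entry is a reaction energy of 12.6 kcal/mol in electronic energy between the separate, relaxed molecules of the two sides at B3LYP-D3(BJ)/def2-TZVP//B3LYP-D3(BJ)/def2-SVP in the gas phase. The third is a reaction energy of 15.4 kcal/mol in electronic energy between the separate, relaxed molecules of the two sides at M06-2X/6-31G(d)//B3LYP-D3(BJ)/def2-SVP in the gas phase. The fourth is a reaction energy of 12.3 kcal/mol in electronic energy between the separate, relaxed molecules of the two sides at ωB97X-D/6-311+G(d,p)//B3LYP-D3(BJ)/def2-SVP in the gas phase. The fifth is a reaction energy of 17.3 kcal/mol in electronic energy between the separate, relaxed molecules of the two sides at ωB97M-V/def2-TZVP//B3LYP-D3(BJ)/def2-SVP in the gas phase.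

What remains is the distance of each single-point barrier from the barrier of the optimisation's own level, taken once more in that order. To begin with, set against B3LYP-D3(BJ)/def2-SVP, B3LYP-D3(BJ)/def2-TZVP//B3LYP-D3(BJ)/def2-SVP raises the barrier, counted from the reactant at its lowest located minimum, by 5.6 kcal/mol, both in electronic energy in the gas phase. For the next level, set against B3LYP-D3(BJ)/def2-SVP, M06-2X/6-31G(d)//B3LYP-D3(BJ)/def2-SVP raises the barrier, counted from the reactant at its lowest located minimum, by 9.6 kcal/mol, both in electronic energy in the gas phase. Then, set against B3LYP-D3(BJ)/def2-SVP, ωB97X-D/6-311+G(d,p)//B3LYP-D3(BJ)/def2-SVP raises the barrier, counted from the reactant at its lowest located minimum, by 10.2 kcal/mol, both in electronic energy in the gas phase. Finally, set against B3LYP-D3(BJ)/def2-SVP, ωB97M-V/def2-TZVP//B3LYP-D3(BJ)/def2-SVP raises the barrier, counted from the reactant at its lowest located minimum, by 13.9 kcal/mol, both in electronic energy in the gas phase.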